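`N[N:2]([C:6](=O)O)[CH3:3]`

Three groups sit on N2 in `N[N:2]([C:6](=O)O)[CH3:3]>>N[N:2]=[CH2:3].O=[CH:6]O`: an amino group, the methyl group whose carbon is C3, and the carboxyl group whose carbon is C6.

What changes in this step is this: a carbon-hydrogen bond forms, a carbon-hydrogen bond breaks, a carbon-nitrogen bond breaks and a carbon-nitrogen single bond becomes a double bond; the class of this step holds steps that start from one molecule, taken from two public data sets and computed anew, that share one pattern of such changes with it. In the steps of one class the same bonds change and the same ones share an atom; the members have at most 10 non-hydrogen atoms.

What is the starting molecule? It is a carbamic acid and, with its nitrogen-nitrogen bond, a substituted hydrazine. It is neutral and has no ring as drawn.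

What does each reacting atom bear? C3 carries three hydrogens, and H3 is one of them. C6 bears a carbonyl oxygen and a hydroxyl group beside N2, and no hydrogen. N2 has three single bonds and no hydrogen. The two carbons stand on the same nitrogen, with no bond between them.

Which bonds change, and between which atoms? The C3-H3 bond breaks, and the new C6-H3 bond forms. The N2-C6 bond breaks as well, and C3-N2 rises to a double bond. At the saddle point, the reacting atoms N2, C3, H3 and C6 form a ring of four atoms.

What is new in the products? One molecule has become two: `[CH2:3]=[N:2]N`, in which C3 is a methylene end double-bonded to N2, and `O=[CH:6]O`, formic acid, in which C6 now bears the former H3.

Measured from the minimum at the reactant end of the path, the two barriers share one level, B3LYP-D3(BJ)/def2-SVP, which also gave geometries and harmonic frequencies; the gas counts as ideal, 1 atm, 298.15 K; in this class one molecule passes through the saddle point. Three terms lead from the electronic barrier to the free energy of activation: zero-point energy, thermal enthalpy, and minus the temperature times the entropy, each as a change. This step's barrier goes from 95.6 kcal/mol in electronic energy to 92.4 kcal/mol in free energy: by -3.2 kcal/mol. Four in five of 83 counted steps of the class show a correction from -5.1 kcal/mol to -2.4 kcal/mol, median -3.5 kcal/mol; this step's correction lies inside that range. With 3.5 kcal/mol taken off, the electronic barrier met the barrier in free energy within 1.6 kcal/mol in at least four of five counted steps; the same serves for a further step of the class. Here: 95.6 kcal/mol less 3.5 kcal/mol leaves 92.1 kcal/mol, against 92.4 kcal/mol computed: 0.3 kcal/mol apart, inside the margin.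

How often such an estimate holds was counted on some computed cases of the class; for further cases it may hold less often.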